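What happens to the atoms in this step, and how is its reaction energy to be read?

Start with the groups on the reacting atoms in `FC(F)(F)[C:2]#[N+:1][O-:8].COC[C:5]#[CH:3]>>COC[c:5]1[o:8][n:1][c:2](C(F)(F)F)[cH:3]1`: a trifluoromethyl group sits on C2, the carbon of the nitrile oxide; a methoxymethyl group sits on C5, the inner carbon of the alkyne; and C3, the outer alkyne carbon, bears a hydrogen.

The step drawn here, read from left to right, is a 1,3-dipolar cycloaddition of a nitrile oxide to an alkyne.

On the reactant side stand two separate molecules. The first, `[O-:8][N+:1]#[C:2]C(F)(F)F`, is the nitrile oxide, a chain of C2, N1 and O8 with a positive formal charge on N1 and a negative formal charge on O8. The second, `[CH:3]#[C:5]COC`, is the alkyne, a methyl ether with a terminal triple bond between C3 and C5. On the product side stands one molecule, `COC[c:5]1[cH:3][c:2](C(F)(F)F)[n:1][o:8]1`, an isoxazole: a ring of five atoms that carries no formal charges. Two bonds are new there. C2-C3 forms between the carbon of the nitrile oxide and the outer alkyne carbon, and O8-C5 forms between the oxygen of the nitrile oxide and the inner alkyne carbon. The drawing marks no bond as broken. Written with localised bonds, the ring has a double bond at C2-N1, where the nitrile oxide has a triple bond, and a double bond at C3-C5, where the alkyne has a triple bond.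

Geometries, harmonic frequencies and energies are all computed at B3LYP-D3(BJ)/def2-SVP in the gas phase; both reaction energies are taken between the separate, relaxed molecules of the two sides, the reactant side's energy being taken off the product side's; in this class two molecules become one; each species counts as an ideal gas at 1 atm, 298.15 K. For this step the calculation gives a reaction energy of -88.8 kcal/mol in electronic energy and of -70.6 kcal/mol in free energy: its correction is +18.2 kcal/mol. Two molecules end as one, so free motion has turned into vibration: the entropy term alone comes to +14.9 kcal/mol; the rest of the correction, +3.3 kcal/mol, is zero-point energy and thermal enthalpy. Class aside, over 22,021 computed steps in which two molecules become one, none larger than 28 non-hydrogen atoms, the corrections centre on a median of +18.1 kcal/mol, with four in five between +16.1 kcal/mol and +19.7 kcal/mol; where no class is known, add 18.1 kcal/mol to the electronic reaction energy and keep a margin of 2.0 kcal/mol. The margin is too narrow for some kinds of joining, though, whose correction is only about 15 kcal/mol. +18.6 kcal/mol is the median correction of 231 counted steps of this one class; four in five of them lie from +17.1 kcal/mol to +20.4 kcal/mol; this step's own correction lies inside that range. The class's rule gives a further step's reaction energy in free energy as its electronic reaction energy plus 18.6 kcal/mol, give or take 1.8 kcal/mol, as far as that range reaches from the median; both margins are on the correction between the two kinds of energy, neither on the level's own error. On this step, by the count of molecules alone, -88.8 kcal/mol plus 18.1 kcal/mol gives -70.7 kcal/mol, 0.1 kcal/mol from the computed -70.6 kcal/mol: inside the count's margin of 2.0 kcal/mol. By the class's median, -88.8 kcal/mol plus 18.6 kcal/mol, the estimate for this step is -70.2 kcal/mol: a gap of 0.4 kcal/mol to the computed -70.6 kcal/mol, inside the class's margin of 1.8 kcal/mol; the nearer estimate is the coarser one.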